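The question is what the barrier of the step `Clc1cccc([CH:6]=[CH2:5])c1.FC(F)(F)[C:2](=[O:4])[O:3][OH:10]>>Clc1cccc([C@H:6]2[CH2:5][O:10]2)c1.FC(F)(F)[C:2]([OH:4])=[O:3]` amounts to, and on which choices that number depends. The structures come first. C6 carries the benzene ring, which has a chlorine at the meta position, and C5 is a methylene end. In the other molecule, O10 bears H10 and is bonded to O3. O3 sits on the carbonyl carbon C2, which also holds O4 and the trifluoromethyl group. As drawn, C5-O10, C6-O10 and H10-O4 form, while O10-H10 and O10-O3 break. C5-C6 drops to a single bond, C2-O4 drops to a single bond, and O3-C2 rises to a double bond.

As drawn, from left to right, this step is an epoxidation of an alkene by a peracid (the Prilezhaev reaction).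

The forecaster reasoned that the trifluoromethyl group would make O10 far more electrophilic than in an ordinary peracid, so the barrier should lie well under that of such a peracid. The forecaster argued that the step should be strongly downhill. It reasoned that the weak peroxide bond and the carbon-carbon pi bond would be traded for two new carbon-oxygen bonds and a strengthened carboxylic acid.

For the energies that follow, the level is ωB97M-V/def2-TZVP//B3LYP-D3(BJ)/def2-SVP in the gas phase, the energies are given in electronic energy and a barrier is counted from the separated molecules, unless something else is named. The saddle point presents a barrier of 18.2 kcal/mol above the separated molecules, in electronic energy at ωB97M-V/def2-TZVP//B3LYP-D3(BJ)/def2-SVP in the gas phase. On the height of this climb, the blind forecast of 11.0 kcal/mol for the barrier in electronic energy above the separated molecules at ωB97M-V/def2-TZVP//B3LYP-D3(BJ)/def2-SVP in the gas phase lies 7.2 kcal/mol under the calculated value.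

The same saddle point can be quoted in other kinds of energy. Next on the ladder comes a barrier of 18.2 kcal/mol above the separated molecules, in electronic energy with zero-point energy at ωB97M-V/def2-TZVP//B3LYP-D3(BJ)/def2-SVP in the gas phase. Enthalpy then gives a barrier of 18.3 kcal/mol above the separated molecules, in enthalpy at ωB97M-V/def2-TZVP//B3LYP-D3(BJ)/def2-SVP in the gas phase.

The next quantity is the one that enters a rate: the thermodynamic price of reaching the saddle point at a given temperature.

The first free-energy value is a barrier of 28.7 kcal/mol above the separated molecules, in free energy (harmonic, 1 atm) at ωB97M-V/def2-TZVP//B3LYP-D3(BJ)/def2-SVP in the gas phase. The treatment of low modes brings a barrier of 31.1 kcal/mol above the separated molecules, in free energy (low modes after Grimme, 1 atm) at ωB97M-V/def2-TZVP//B3LYP-D3(BJ)/def2-SVP in the gas phase. A change of standard state yields a barrier of 26.8 kcal/mol above the separated molecules, in free energy (harmonic, 1 M) at ωB97M-V/def2-TZVP//B3LYP-D3(BJ)/def2-SVP in the gas phase. Applied to the low-mode treatment, that change yields a barrier of 29.2 kcal/mol above the separated molecules, in free energy (low modes after Grimme, 1 M) at ωB97M-V/def2-TZVP//B3LYP-D3(BJ)/def2-SVP in the gas phase.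

The count can also start elsewhere, at the minimum that the two partners form on meeting. That zero yields a barrier of 25.7 kcal/mol above the complex of the two partners, in electronic energy at ωB97M-V/def2-TZVP//B3LYP-D3(BJ)/def2-SVP in the gas phase. In the low-mode treatment it yields a barrier of 24.5 kcal/mol above the complex of the two partners, in free energy (low modes after Grimme, 1 atm) at ωB97M-V/def2-TZVP//B3LYP-D3(BJ)/def2-SVP in the gas phase. Counted from the complex of the two partners the barrier in electronic energy at B3LYP-D3(BJ)/def2-SVP in the gas phase is 10.1 kcal/mol higher than counted from the separated molecules. One caution: in a basis of this size each partner borrows the other's basis functions once the two are close, which lowers the complex and the transition state by a few kcal/mol against the separated molecules (basis-set superposition).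

What remains is where the step leads. The step ends with a reaction energy that comes to -54.7 kcal/mol between the minima at the two ends of the path, in electronic energy at ωB97M-V/def2-TZVP//B3LYP-D3(BJ)/def2-SVP in the gas phase. It also has a reaction energy that comes to -54.4 kcal/mol between the minima at the two ends of the path, in electronic energy at B3LYP-D3(BJ)/def2-SVP in the gas phase. It further has a reaction energy that comes to -52.1 kcal/mol between the separate, relaxed molecules of the two sides, in electronic energy at ωB97M-V/def2-TZVP//B3LYP-D3(BJ)/def2-SVP in the gas phase. The blind forecast of -50.0 kcal/mol for the reaction energy in electronic energy between the separate, relaxed molecules of the two sides at ωB97M-V/def2-TZVP//B3LYP-D3(BJ)/def2-SVP in the gas phase lies 2.1 kcal/mol over the calculated value.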